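`[O:2]([c:1]1c(=O)c2c([o:6][c:3]1-[c:4]1[cH:9]ccc3[c:8]1[cH:7]ccc3)cccc2)C`

Both sides of this step hold the same molecule, with every bond in place and start and end drawn alike. A student asks: what does it cost to carry the naphthalene past the benzopyranone? Here is the molecule, a methoxy benzopyranone bearing a naphthalene, with C3-C4 as the moving bond: `[O:2]([c:1]1c(=O)c2c([o:6][c:3]1-[c:4]1[cH:9]ccc3[c:8]1[cH:7]ccc3)cccc2)C`. Read that bond from the drawing: C3 sits in the oxygen ring and C4 sits in the naphthalene. The step is the passage of two joined aromatic rings through one plane. Next to the axis, C1 bears a methoxy group, O6 is bare, C8 belongs to a fused ring and C9 bears a hydrogen. Geometries and energies were obtained with a neural network potential, OrbMol v2. First comes a forecast made from the drawing and the motion alone.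

The forecaster saw a demanding neighbour on each side of the moving bond, the methoxy group at C1 and the peri hydrogen H7 beyond C8, and judged that a flat start was impossible. It pictured a strongly twisted minimum, somewhat short of perpendicular, since some conjugation between the electron-poor pyranone and the naphthalene still paid. It took the stated passage as the kinder one, with H7 meeting only the ring oxygen O6 in a tight but partly attractive approach, and O2 meeting the ordinary ring hydrogen H9. The methyl group, it reasoned, could swing out of the plane, away from the crowded region. It also counted the regained conjugation of the flat form against part of the cost, and it let the angles at C3 and C4 splay and the rings buckle, so that the true top might fall short of exactly planar. Both contacts were compressed at once, though, so it judged the cost real. It settled on a moderate barrier, comparable to or a little below that of a plain aryl naphthalene.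

The calculation came next. The potential imitates ωB97M-V in def2-TZVPD. The twist of one ring against the other moves from about 60° through 1° at the top to about 60°. For the twist at the start the guess, 60°, equals what was computed. At the top C1 faces C9 and O6 faces C8, and the dihedral angle C1-C3-C4-C8 measures 179° at the top. C3-C4 runs from 1.48 Å through 1.49 Å at the top to 1.48 Å, and the angle O6-C3-C4 stays at 112° throughout. Where C1 passes C9, the nearest approach is O2···H9 at 1.97 Å. On the edge where O6 faces C8, the closest contact at the top is O6···H7 at 2.02 Å. Now turn back to the student's question about the cost. The zero is the starting form, with gas-phase electronic energy. The passage carries an 8.7 kcal/mol barrier. The path was traced from a single starting conformer. On the barrier the forecaster named 7.0 kcal/mol, which is 1.7 kcal/mol too low. The end lies at 0.5 kcal/mol against the start, which counts as level. A second flat form, C1 beside C8, was left out.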